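`C=CC[N:2]=[N+:6]=[N-:8].C/[CH:9]=[CH:4]/[N+](=O)[O-]`

I begin with the ring of atoms in which the bonds change: N2, N6, N8, C9 and C4. That makes five atoms. The reaction as drawn is `C=CC[N:2]=[N+:6]=[N-:8].C/[CH:9]=[CH:4]/[N+](=O)[O-]>>C=CC[N:2]1[N:6]=[N:8][C@@H:9](C)[C@@H:4]1[N+](=O)[O-]`. The step drawn here, read from left to right, is a 1,3-dipolar cycloaddition of an azide to an alkene.

I read the left side atom by atom. The azide chain runs N2, N6, N8. N2 carries the allyl group. N6 bears a formal plus charge and N8 a formal minus charge. The other partner has two alkene carbons, C4 and C9. C4 carries the nitro group and C9 carries the methyl group.

Now I read the right side. N2 is bonded to C4, and N8 is bonded to C9. N2 and N8 are the two ends of the azide chain, so each end takes one new bond. C4 and C9 are the two alkene carbons, so each of them takes one new bond too. Two bonds form: N2-C4 and N8-C9. C4-C9 drops to a single bond. N2-N6 drops to a single bond. N6-N8 is drawn double on both sides. The formal charges on N6 and N8 are gone on the right. The allyl group is drawn unchanged on N2, with its own alkene intact. The nitro group stays on C4 and the methyl group stays on C9.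

I commit to that reading and move on to the path. I fix my terms here.

The setting, unless another is named: electronic energy, B3LYP-D3(BJ)/def2-SVP, the gas phase, with a barrier measured from the complex of the two partners. The charges are IAO charges and the bond orders are of Wiberg's kind, in the IAO basis.

I look at the two pairs of atoms that must meet, N2 with C4 and N8 with C9. Once 2% of the stretch of the path in which the bonds change lies behind, the electronic energy at B3LYP-D3(BJ)/def2-SVP in the gas phase has come to 8.0 kcal/mol above the complex of the two partners; N2-C4 measures 2.51 Å (bond order 0.05), N8-C9 measures 2.59 Å (0.06).

Where does the transition state lie? The transition state comes at 47% of the stretch of the path in which the bonds change.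

How far have the two forming bonds come at that saddle point? The two forming bonds have made 37% of their change in bond order at the transition state, on average: by that measure (under 40% early, over 60% late) it is early; where it lies on the way, in per cent of the stretch, is another measure.

How high is the saddle point? The calculation gives a barrier of 19.2 kcal/mol in electronic energy above the complex of the two partners at B3LYP-D3(BJ)/def2-SVP in the gas phase. Beside it stands a barrier of 23.7 kcal/mol in electronic energy above the complex of the two partners at ωB97M-V/def2-TZVP//B3LYP-D3(BJ)/def2-SVP in the gas phase.

I return to N2-C4 and N8-C9. Once 97% of the stretch of the path in which the bonds change lies behind, the electronic energy at B3LYP-D3(BJ)/def2-SVP in the gas phase has come to 13.1 kcal/mol below the complex of the two partners; N2-C4 measures 1.55 Å (bond order 0.93), N8-C9 measures 1.54 Å (0.94).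

The path goes on beyond the point at 97% of that stretch: the energy there is still 8.1 kcal/mol above the minimum at the product end of the path. The step has a reaction energy of -21.2 kcal/mol in electronic energy between the minima at the two ends of the path at B3LYP-D3(BJ)/def2-SVP in the gas phase.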